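We begin with what the forecaster has on the board: the structures, the bonds that change, the level, the medium and the question. It has no number from the calculation, no length, no energy and no charge. Let us write the step out as it stands in front of the forecaster: `CC(C)O/[CH:9]=[CH:1]\[CH2:4][O:8][C:2]#[N:3]>>CC(C)O[C@@H:9]([CH:1]=[CH2:4])[N:3]=[C:2]=[O:8]`. As drawn, from left to right, this step is a [3,3]-sigmatropic rearrangement of an allylic cyanate or thiocyanate to an isocyanate or isothiocyanate.

Let us read the drawing slowly. On the left an isopropoxy group sits on C9, and C9 carries a double bond to C1. C1 is joined to the methylene carbon C4, and C4 holds O8, which carries the cyano group made of C2 and N3. On the right, C9 holds the isopropoxy oxygen and N3, and the terminal double bond runs from C1 to C4. C2 now stands between N3 and O8 as the middle carbon of the isocyanate group. N3-C9 forms and O8-C4 breaks. C4-C1 rises to a double bond, C1-C9 drops to a single bond, C2-O8 rises to a double bond as well, and N3-C2 drops from a triple to a double bond. The reacting atoms C9, C1, C4, O8, C2 and N3 form a ring of six atoms at the transition state.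

What can one make of this from the drawing alone? The forecaster reasoned that the isopropoxy oxygen on C9 would pull the transition state toward a polar and dissociative character. O8 would leave as part of an incipient cyanate-like anion, and C9 would carry some oxocarbenium character. The forecaster expected the breaking bond O8-C4 to be rather advanced, and it expected the forming bond N3-C9 to be still long. The forecaster argued that the alkoxy group should lower the barrier and that the good leaving group and the stable product should keep the step easy. It reasoned that the gas phase should support charge separation poorly and should keep the barrier from becoming very small. The forecaster guessed one figure for the barrier and one for each of the two lengths. The forecaster concluded that the transition state should be early because the step should be strongly exergonic and the forming bond should be long with the allylic system largely intact.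

We turn to the calculation. What follows is free energy (low modes after Grimme, 1 M) at ωB97M-V/def2-TZVP on geometries from B3LYP-D3(BJ)/def2-SVP in the gas phase, with each barrier counted from the reactant at its lowest located minimum, wherever nothing else is named. For the climb out of `CC(C)O/C=C\COC#N` the calculation gives a 12.3 kcal/mol barrier at ωB97M-V/def2-TZVP//B3LYP-D3(BJ)/def2-SVP in the gas phase, in free energy (low modes after Grimme, 1 M), above the reactant at its lowest located minimum. The blind forecast of 18.0 kcal/mol for the barrier in free energy (low modes after Grimme, 1 M) above the reactant at its lowest located minimum at ωB97M-V/def2-TZVP//B3LYP-D3(BJ)/def2-SVP in the gas phase turned out 5.7 kcal/mol too high. The product `C=C[C@@H](N=C=O)OC(C)C` comes with a reaction energy of -23.3 kcal/mol at ωB97M-V/def2-TZVP//B3LYP-D3(BJ)/def2-SVP in the gas phase, in free energy (low modes after Grimme, 1 M), between the reactant and the product, each at its lowest located minimum.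

Now the two bonds in the optimised structures. The forming bond ends with an N3-C9 distance of 1.46 Å at the product end of the path, and the saddle point has an N3-C9 distance of 2.71 Å at the transition state. The forecast of 2.30 Å for N3-C9 turned out 0.41 Å too short. The breaking bond starts with an O8-C4 distance of 1.49 Å at the reactant end of the path and stands at an O8-C4 distance of 2.04 Å at the transition state. The forecast of 2.00 Å for O8-C4 turned out 0.04 Å too short, which counts as a hit.

We need the electrons as well. By bond order is meant the Wiberg bond order in the IAO basis, by charge the IAO charge, at B3LYP-D3(BJ)/def2-SVP. The saddle point carries an N3-C9 bond order of 0.08 at the transition state and an O8-C4 bond order of 0.34. In the cyano part of the ring we read a C2-O8 bond order of 1.48 and an N3-C2 bond order of 2.44. In the allyl part we read a C4-C1 bond order of 1.43 and a C1-C9 bond order of 1.44.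

How far has each bond come? For the forming bond, N3-C9 has covered 9% of the way to its product bond order. For the breaking bond, O8-C4 has covered 59% of the way to its product bond order. Set side by side, at the transition state, N3-C9 is less advanced than O8-C4. The pair of changing bonds comes with a synchronicity of 0.26 at the transition state. Seen from end to end, the path has a single stage. Counting both bonds at once, on average the two forming and breaking bonds stand at 34% of their change in bond order at the transition state. Now the place of the saddle point on the path. The blind forecast that the transition state would be early holds: the transition state is early.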